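`C[N:6]1[C:7](=[O:8])[C:1](=O)[C:4](Cl)=[C:5]1c1cccnc1`

Start with the ring, five atoms as drawn. N6 carries a methyl group and is bonded to the carbonyl carbon C7. C7 is bonded to another carbonyl carbon, C1. C4 carries chlorine, C5 carries the pyridine ring, and these two share the ring's double bond. What happens to all this? Here is the reaction: `C[N:6]1[C:7](=[O:8])[C:1](=O)[C:4](Cl)=[C:5]1c1cccnc1>>C/[N:6]=[C:5](\c1cccnc1)[C:4](Cl)=[C:1]=O.[C-:7]#[O+:8]`. As drawn, from left to right, this step is a loss of carbon monoxide from a pyrrole-2,3-dione to an imidoylketene.

Which bonds have to change? N6-C7 breaks and C7-C1 breaks, so C7 leaves with O8 as carbon monoxide. N6-C5 rises to a double bond, C1-C4 rises to a double bond, and C4-C5 drops to a single bond.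

What would you expect from the structures? The forecaster reasoned that losing an amide bond and a carbon-carbon bond at once would be costly. It thought the forming triple bond would give partial compensation. The pyridine ring and the chlorine should help the transition state by spreading out the developing imine and ketene system. The methyl group should make N6 a good imine partner. The forecaster argued that giving up the amide and creating a cumulene would cost energy at the end of the step. Relief from the small ring and the adjacent carbonyl groups should nearly cancel that cost, and the electronic step should stay uphill.

How high is the climb? Here the level is ωB97M-V/def2-TZVP//B3LYP-D3(BJ)/def2-SVP in the gas phase, energies are told in electronic energy and a barrier is measured from the reactant at its lowest located minimum, save where something else is named. The calculation finds a barrier of 47.3 kcal/mol in electronic energy above the reactant at its lowest located minimum at ωB97M-V/def2-TZVP//B3LYP-D3(BJ)/def2-SVP in the gas phase. The blind forecast of 33.0 kcal/mol for the barrier in electronic energy above the reactant at its lowest located minimum at ωB97M-V/def2-TZVP//B3LYP-D3(BJ)/def2-SVP in the gas phase came out 14.3 kcal/mol too low.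

Keep the geometries and change the energy method: what do you get? On the geometries optimised at B3LYP-D3(BJ)/def2-SVP, the saddle point's and those of the minima on both sides, the barrier in electronic energy above the reactant at its lowest located minimum in the gas phase comes to 50.3 kcal/mol at B3LYP-D3(BJ)/def2-SVP, 48.1 kcal/mol at B3LYP-D3(BJ)/6-31G(d), 58.6 kcal/mol at PBE0-D3(BJ)/def2-SVP, 56.3 kcal/mol at ωB97X-D/def2-SVP and 47.3 kcal/mol at ωB97M-V/def2-TZVP. Now set the others against the level of the geometries themselves. In electronic energy in the gas phase, the change from B3LYP-D3(BJ)/def2-SVP to B3LYP-D3(BJ)/6-31G(d)//B3LYP-D3(BJ)/def2-SVP lowers the barrier, counted from the reactant at its lowest located minimum, by 2.2 kcal/mol. Next, in electronic energy in the gas phase, the change from B3LYP-D3(BJ)/def2-SVP to PBE0-D3(BJ)/def2-SVP//B3LYP-D3(BJ)/def2-SVP raises the barrier, counted from the reactant at its lowest located minimum, by 8.3 kcal/mol. Then, in electronic energy in the gas phase, the change from B3LYP-D3(BJ)/def2-SVP to ωB97X-D/def2-SVP//B3LYP-D3(BJ)/def2-SVP raises the barrier, counted from the reactant at its lowest located minimum, by 6.0 kcal/mol.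

Last come the media: two solvents, each in two continuum models. The barrier, counted from the reactant at its lowest located minimum, rises by 2.8 kcal/mol on the way from the gas phase into a conductor-like polarizable continuum model of toluene, at B3LYP-D3(BJ)/def2-SVP, in electronic energy. Next, the barrier, counted from the reactant at its lowest located minimum, rises by 4.6 kcal/mol on the way from the gas phase into the SMD (solvation model based on density) continuum model of toluene, at B3LYP-D3(BJ)/def2-SVP, in electronic energy. Then, the barrier, counted from the reactant at its lowest located minimum, rises by 5.2 kcal/mol on the way from the gas phase into a conductor-like polarizable continuum model of acetonitrile, at B3LYP-D3(BJ)/def2-SVP, in electronic energy. Finally, the barrier, counted from the reactant at its lowest located minimum, rises by 7.1 kcal/mol on the way from the gas phase into the SMD (solvation model based on density) continuum model of acetonitrile, at B3LYP-D3(BJ)/def2-SVP, in electronic energy.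

And where does the step lead? The step ends with a 42.6 kcal/mol reaction energy in electronic energy between the minima at the two ends of the path at B3LYP-D3(BJ)/def2-SVP in the gas phase. The path closes on a 33.8 kcal/mol reaction energy in electronic energy between the minima at the two ends of the path at ωB97M-V/def2-TZVP//B3LYP-D3(BJ)/def2-SVP in the gas phase. The two sides show a 35.9 kcal/mol reaction energy in electronic energy between the separate, relaxed molecules of the two sides at ωB97M-V/def2-TZVP//B3LYP-D3(BJ)/def2-SVP in the gas phase. The blind forecast of 8.0 kcal/mol for the reaction energy in electronic energy between the separate, relaxed molecules of the two sides at ωB97M-V/def2-TZVP//B3LYP-D3(BJ)/def2-SVP in the gas phase came out 27.9 kcal/mol too low.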